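The forecaster thought of the reactant as two alkenes joined through a saturated pair of carbons. Here is the step as drawn: `CO[C:2](=[CH2:5])[CH2:8][CH2:1][C:9](C(F)(F)F)=[CH2:7]>>CO[C:2]([CH2:5][CH2:7][C:9](C(F)(F)F)=[CH2:1])=[CH2:8]`.

As drawn, from left to right, this step is a Cope rearrangement.

The molecules on the two sides of this step are the same, though atoms have changed places: the step is degenerate.

Reading the labels on the left side: C2 carries the methoxy group and is double-bonded to C5, and C9 carries the trifluoromethyl group and is double-bonded to C7. C8 and C1 are the two saturated carbons, with C8 bonded to C2 and C1 bonded to C9. So each substituent stands on an internal alkene carbon, and the methylene ends are C5 and C7. C5-C7 forms and C8-C1 breaks. C2-C8 rises to a double bond, and C1-C9 rises to a double bond. C5-C2 drops to a single bond, and C9-C7 drops to a single bond.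

The forecaster reasoned that the same constitution on both sides would keep the transition state from being pushed either way. It concluded that the transition state should be central. The forecaster pictured the six atoms as a ring with unpaired-electron character at C2 and C9. It thought the methoxy group would stabilise such a centre as a strong donor. The forecaster judged that the trifluoromethyl group would tolerate such a centre reasonably well. Both groups should pull the transition state toward the tight, diyl-like end of the range. The forecaster expected both partial bonds to be shorter than in the unsubstituted parent. It expected neither partial bond to be favoured in a marked way, because each group would act on both. It expected the two to be close in length. It expected C8-C1 to be marginally shorter than C5-C7 because the breaking bond would still carry some single-bond stabilisation. The forecaster concluded that stabilising this kind of transition structure should bring the free energy barrier below that of the parent.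

On to the calculation, where the six reacting atoms form a chair at the saddle point. Now the two partial bonds, one at a time. The optimised structure has C5-C7 measuring 1.82 Å at the transition state, and the path closes on C5-C7 measuring 1.55 Å at the product end of the path.

The blind forecast of 2.00 Å for C5-C7 at the transition state turned out 0.18 Å too long.

The bond that breaks shows C8-C1 measuring 1.55 Å at the reactant end of the path and then C8-C1 measuring 1.74 Å at the transition state.

The forecast of 1.95 Å for C8-C1 turned out 0.21 Å too long.

Next, how far the bonds have come. The charges are IAO charges and the bond orders are of Wiberg's kind, in the IAO basis, at B3LYP-D3(BJ)/def2-SVP. The saddle point carries a C5-C7 bond order of 0.64 at the transition state and a C8-C1 bond order of 0.73. One pair of neighbouring ring bonds comes with a C2-C8 bond order of 1.21 and a C1-C9 bond order of 1.22. Another pair of ring bonds comes with a C5-C2 bond order of 1.29 and a C9-C7 bond order of 1.30. In terms of progress, C5-C7 stands at 65% of its change in bond order, while C8-C1 stands at 25% of its change in bond order. The two forming and breaking bonds have made 45% of their change in bond order on average.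

The blind forecast that the transition state would be central holds: the saddle point is central.

At the transition state, C5-C7 is further along than C8-C1, with a synchronicity of 0.56 at the transition state. As for the sequence, along the path C5-C7 changes before C8-C1, and along the path the bonds change in one stage. The motion across the saddle point is a single imaginary frequency of 360i cm-1, and of the stretching of the two forming and breaking bonds in the imaginary mode, C5-C7 makes up 76%.

A look at the charges on the two methylene ends comes next. The end next to C2 has a charge of -0.35 e on C5 at the reactant end of the path and then a charge of -0.28 e on C5 at the transition state. The end next to C9 has a charge of -0.26 e on C7 at the reactant end of the path and then a charge of -0.22 e on C7 at the transition state.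

Last come the energies. For these, the level is ωB97M-V/def2-TZVP//B3LYP-D3(BJ)/def2-SVP in the gas phase, the energies are given in free energy (low modes after Grimme, 1 M) and a barrier is counted from the reactant at its lowest located minimum, unless something else is named. The step as a whole comes with a reaction energy that comes to -0.7 kcal/mol in free energy (low modes after Grimme, 1 M) between the reactant and the product, each at its lowest located minimum at ωB97M-V/def2-TZVP//B3LYP-D3(BJ)/def2-SVP in the gas phase. For the climb to the saddle point the calculation has a barrier that comes to 35.5 kcal/mol in free energy (low modes after Grimme, 1 M) above the reactant at its lowest located minimum at ωB97M-V/def2-TZVP//B3LYP-D3(BJ)/def2-SVP in the gas phase.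

The blind forecast of 31.0 kcal/mol for the barrier in free energy (low modes after Grimme, 1 M) above the reactant at its lowest located minimum at ωB97M-V/def2-TZVP//B3LYP-D3(BJ)/def2-SVP in the gas phase turned out 4.5 kcal/mol too low.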